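`CC(=O)O[C:4]([CH:5]=[CH2:6])=[CH2:2].O=C[C:7](Cl)=[CH2:1]`

At the saddle point the reacting atoms C1, C6, C5, C4, C2 and C7 form a ring of six atoms, in an endo arrangement with the diene s-cis. The diene is `CC(=O)O[C:4]([CH:5]=[CH2:6])=[CH2:2]`, and it carries an acetoxy group on C4. Its partner is `O=C[C:7](Cl)=[CH2:1]`, in which C7 bears both the chlorine atom and the aldehyde group, while C1 is a plain methylene end.

Which bonds must change to reach `CC(=O)O[C:4]1=[CH:5][CH2:6][CH2:1][C@@:7](Cl)(C=O)[CH2:2]1`? Two bonds form: C6-C1 is a new bond, and C2-C7 is a new bond. Within the diene, C6-C5 drops to a single bond and C4-C2 drops to a single bond, while C5-C4 rises to a double bond. In the partner, C1-C7 drops to a single bond. The product as drawn is a cyclohexene with the acetoxy group on its double bond.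

Where do the structures come from? The saddle point and the minima on both sides were optimised at B3LYP-D3(BJ)/def2-SVP in the gas phase; every other level named below is a single point on those structures. Two things are open. What does going from the level of the structures to each other level do to the barrier? And how high is the barrier at each of them?

A convention comes before any energy: unless something else is named, an energy here is an electronic energy at B3LYP-D3(BJ)/def2-SVP in the gas phase, and a barrier is counted from the separated molecules.

What happens with another basis set and the dispersion term left out? By the computed energies, in electronic energy in the gas phase, the change from B3LYP-D3(BJ)/def2-SVP to B3LYP/6-31G(d)//B3LYP-D3(BJ)/def2-SVP raises the barrier, counted from the separated molecules, by 10.4 kcal/mol.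

What does the triple-zeta basis do with the rest kept? Here, in electronic energy in the gas phase, the change from B3LYP-D3(BJ)/def2-SVP to B3LYP-D3(BJ)/def2-TZVP//B3LYP-D3(BJ)/def2-SVP raises the barrier, counted from the separated molecules, by 4.2 kcal/mol.

Next comes a level that differs in both respects, and in electronic energy in the gas phase, the change from B3LYP-D3(BJ)/def2-SVP to M06-2X/def2-TZVP//B3LYP-D3(BJ)/def2-SVP raises the barrier, counted from the separated molecules, by 6.6 kcal/mol.

Two levels remain that keep the basis set of the structures. For one of them, in electronic energy in the gas phase, the change from B3LYP-D3(BJ)/def2-SVP to PBE0-D3(BJ)/def2-SVP//B3LYP-D3(BJ)/def2-SVP lowers the barrier, counted from the separated molecules, by 1.7 kcal/mol. For the other, in electronic energy in the gas phase, the change from B3LYP-D3(BJ)/def2-SVP to ωB97X-D/def2-SVP//B3LYP-D3(BJ)/def2-SVP raises the barrier, counted from the separated molecules, by 4.9 kcal/mol.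

How high, then, is the barrier itself at each level? For this cycloaddition, keeping the structures of the saddle point and of the minima on both sides as B3LYP-D3(BJ)/def2-SVP gave them, the barrier in electronic energy above the separated molecules in the gas phase is 6.5 kcal/mol at B3LYP-D3(BJ)/def2-SVP, 16.9 kcal/mol at B3LYP/6-31G(d), 10.7 kcal/mol at B3LYP-D3(BJ)/def2-TZVP, 13.1 kcal/mol at M06-2X/def2-TZVP, 4.8 kcal/mol at PBE0-D3(BJ)/def2-SVP and 11.4 kcal/mol at ωB97X-D/def2-SVP.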